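`C[N+:4](C)([O-:8])[CH2:5][CH2:3]C#N`

Which bonds change in this step, and what barrier does it carry? On the positively charged N4 of `C[N+:4](C)([O-:8])[CH2:5][CH2:3]C#N` sit two methyl groups, the negatively charged O8 and the methylene carbon C5, and C5 is joined to C3, which bears the cyano group and, among its hydrogens, H3. The reaction is `C[N+:4](C)([O-:8])[CH2:5][CH2:3]C#N>>C[N:4](C)[OH:8].N#C[CH:3]=[CH2:5]`. The step drawn here, read from left to right, is a Cope elimination. The reactant is an amine oxide. H3 passes from C3 to O8: H3-C3 breaks and H3-O8 forms. C5-N4 breaks, which parts the nitrogen from the carbon chain. C3-C5 rises to a double bond, giving the alkene acrylonitrile, `[CH2:5]=[CH:3]C#N`. The other product, `C[N:4](C)[OH:8]`, is a hydroxylamine, with the former H3 on O8 and the formal charges on N4 and O8 gone. The structures are the gas-phase ones throughout, and a solvent model is laid on them in single-point calculations; barriers are told in electronic energy, at B3LYP-D3(BJ)/def2-SVP; a barrier is counted from the reactant at its lowest located minimum. The barrier of this step is 11.8 kcal/mol in the gas phase, 12.1 kcal/mol in a conductor-like polarizable continuum model of toluene, a shift of +0.3 kcal/mol with the change of medium. Across the 73 steps counted in this class, the same change of medium shifts the barrier by +2.4 kcal/mol in the median, and by +1.4 kcal/mol to +3.0 kcal/mol in eight of ten; this step, itself counted, lies below that span. For a further step that belongs to this class, add 2.4 kcal/mol to its barrier in the gas phase to estimate the one in the conductor-like model of toluene; the margin that goes with the estimate is 1.0 kcal/mol (so far does the span reach from its median); such a margin leaves the continuum model's own error aside. For the step at hand, 11.8 kcal/mol plus 2.4 kcal/mol gives 14.2 kcal/mol; the calculation in the conductor-like model of toluene gives 12.1 kcal/mol; the two lie 2.1 kcal/mol apart, outside the margin; the barrier in the gas phase, left as it is, lies 0.3 kcal/mol from the value computed in the conductor-like model of toluene: nearer than the rule's estimate.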